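Start with what sits on and next to the reacting atoms in this drawing: `CC(=O)O/[CH:8]=[CH:3]/[CH:1]=[CH2:5].c1ccc([CH:9]=[S:2])cc1>>CC(=O)O[C@H:8]1[CH:3]=[CH:1][CH2:5][S:2][C@H:9]1c1ccccc1`. The step drawn here, read from left to right, is a hetero-Diels-Alder reaction of a diene with a thiocarbonyl compound. What is the diene? It is `[CH2:5]=[CH:1]/[CH:3]=[CH:8]/OC(C)=O`, a chain of four carbons, C8, C3, C1 and C5, with double bonds between C8 and C3 and between C1 and C5. What do you find at its two ends? C8 carries one hydrogen and an acetoxy group, bound through the ester oxygen, while C5 is a methylene end. The inner carbons, C3 and C1, each bear one hydrogen and are joined by a single bond as drawn. And the partner? It is `[S:2]=[CH:9]c1ccccc1`, in which C9 is doubly bonded to S2. C9 also carries a phenyl group and one hydrogen, and S2 has no further substituent. Now look at the right-hand side. The product is `CC(=O)O[C@H:8]1[CH:3]=[CH:1][CH2:5][S:2][C@H:9]1c1ccccc1`, with a ring of six atoms that runs S2, C9, C8, C3, C1, C5 and back to S2. Which bonds are new? C8-C9 forms, joining the carbon with the acetoxy group to the carbon with the phenyl group. C5-S2 forms as well, linking the methylene end to sulfur. What is gone? C9-S2 drops to a single bond. C8-C3 drops to a single bond, and C1-C5 drops to a single bond. C3-C1 rises to a double bond. The drawing gives C8 and C9 each a defined configuration in the product. The two levels differ in how the energy is computed, not in the structures: the geometries are those of B3LYP-D3(BJ)/def2-SVP; a reaction energy is the difference between the separate, relaxed molecules of the two sides; the comparison is of electronic energies in the gas phase. The reaction energy of this step is -35.0 kcal/mol at B3LYP-D3(BJ)/def2-SVP, -29.7 kcal/mol at B3LYP-D3(BJ)/def2-TZVP; that is a shift of +5.3 kcal/mol. Among the 160 steps counted for this class, shifts run from +4.4 kcal/mol to +6.3 kcal/mol in eight cases of ten, with a median of +5.4 kcal/mol; among those counted, this step lies inside that span. On a further step of the class, add 5.4 kcal/mol to its reaction energy at B3LYP-D3(BJ)/def2-SVP to estimate the one at B3LYP-D3(BJ)/def2-TZVP, give or take 1.0 kcal/mol (how far that span reaches from its median); such a margin covers the move from one level to the other and says nothing of the error left at the second. On this step: -35.0 kcal/mol plus 5.4 kcal/mol gives -29.6 kcal/mol; at B3LYP-D3(BJ)/def2-TZVP the calculation gives -29.7 kcal/mol, a gap of 0.1 kcal/mol, inside the margin; the rule aside, 5.3 kcal/mol separates the value at B3LYP-D3(BJ)/def2-SVP from the value at B3LYP-D3(BJ)/def2-TZVP. With the geometries unchanged, a better level, ωB97M-V/def2-TZVP, gives this step a reaction energy of -39.7 kcal/mol.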